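What is the barrier of the step `[N-:9]=[N+:7]=[O:8].CCO[CH:5]=[C:4](C)C>>CCO[C@H:5]1[N:9]=[N:7][O:8][C:4]1(C)C`, and how far does that number differ from level to level on one set of geometries?

The bonds to be made are O8-C4 and N9-C5. C4-C5 drops to a single bond, and O8-N7 drops to a single bond. C5 carries the ethoxy group and a hydrogen; C4 carries the two methyl groups. The product `CCO[C@H:5]1[N:9]=[N:7][O:8][C:4]1(C)C` has a five-membered ring of C4, C5, N9, N7 and O8, with N7 between N9 and O8. As drawn, from left to right, this step is a 1,3-dipolar cycloaddition of nitrous oxide to an alkene. At the saddle point the reacting atoms form a ring of five atoms.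

The saddle point and the minima on both sides were optimised at B3LYP-D3(BJ)/def2-SVP, and every other level is a single point on those geometries. What does each of the other levels do to the barrier? How high is the barrier at each level? What reaction energy belongs to each level? Energies are given in electronic energy at B3LYP-D3(BJ)/def2-SVP in the gas phase and a barrier is counted from the separated molecules, unless something else is named.

Take first the two levels that share one functional and differ in basis set. For the first of this pair, in electronic energy in the gas phase, the change from B3LYP-D3(BJ)/def2-SVP to PBE0-D3(BJ)/def2-SVP//B3LYP-D3(BJ)/def2-SVP raises the barrier, counted from the separated molecules, by 1.1 kcal/mol. For the second of the pair, in electronic energy in the gas phase, the change from B3LYP-D3(BJ)/def2-SVP to PBE0-D3(BJ)/def2-TZVP//B3LYP-D3(BJ)/def2-SVP raises the barrier, counted from the separated molecules, by 3.8 kcal/mol. Two further functionals come next, each with its own level name. For the first of these, in electronic energy in the gas phase, the change from B3LYP-D3(BJ)/def2-SVP to ωB97X-D/def2-SVP//B3LYP-D3(BJ)/def2-SVP raises the barrier, counted from the separated molecules, by 5.1 kcal/mol. For the second, in electronic energy in the gas phase, the change from B3LYP-D3(BJ)/def2-SVP to ωB97M-V/def2-TZVP//B3LYP-D3(BJ)/def2-SVP raises the barrier, counted from the separated molecules, by 6.0 kcal/mol. The series closes with one more functional, and here in electronic energy in the gas phase, the change from B3LYP-D3(BJ)/def2-SVP to M06-2X/6-311+G(d,p)//B3LYP-D3(BJ)/def2-SVP raises the barrier, counted from the separated molecules, by 4.7 kcal/mol.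

Now the barriers themselves, in the same order. The calculation starts from a 23.4 kcal/mol barrier at B3LYP-D3(BJ)/def2-SVP in the gas phase, in electronic energy, above the separated molecules. The pair with the shared functional has a 24.5 kcal/mol barrier at PBE0-D3(BJ)/def2-SVP//B3LYP-D3(BJ)/def2-SVP in the gas phase, in electronic energy, above the separated molecules and a 27.2 kcal/mol barrier at PBE0-D3(BJ)/def2-TZVP//B3LYP-D3(BJ)/def2-SVP in the gas phase, in electronic energy, above the separated molecules. The two further functionals have a 28.5 kcal/mol barrier at ωB97X-D/def2-SVP//B3LYP-D3(BJ)/def2-SVP in the gas phase, in electronic energy, above the separated molecules and a 29.4 kcal/mol barrier at ωB97M-V/def2-TZVP//B3LYP-D3(BJ)/def2-SVP in the gas phase, in electronic energy, above the separated molecules. The series closes with a 28.1 kcal/mol barrier at M06-2X/6-311+G(d,p)//B3LYP-D3(BJ)/def2-SVP in the gas phase, in electronic energy, above the separated molecules.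

The reaction energies remain, again in this order. The level of the geometry has a reaction energy of -8.9 kcal/mol at B3LYP-D3(BJ)/def2-SVP in the gas phase, in electronic energy, between the separate, relaxed molecules of the two sides. The pair with the shared functional has a reaction energy of -13.2 kcal/mol at PBE0-D3(BJ)/def2-SVP//B3LYP-D3(BJ)/def2-SVP in the gas phase, in electronic energy, between the separate, relaxed molecules of the two sides and a reaction energy of -10.6 kcal/mol at PBE0-D3(BJ)/def2-TZVP//B3LYP-D3(BJ)/def2-SVP in the gas phase, in electronic energy, between the separate, relaxed molecules of the two sides. The two further functionals have a reaction energy of -13.1 kcal/mol at ωB97X-D/def2-SVP//B3LYP-D3(BJ)/def2-SVP in the gas phase, in electronic energy, between the separate, relaxed molecules of the two sides and a reaction energy of -13.9 kcal/mol at ωB97M-V/def2-TZVP//B3LYP-D3(BJ)/def2-SVP in the gas phase, in electronic energy, between the separate, relaxed molecules of the two sides. The series closes with a reaction energy of -15.4 kcal/mol at M06-2X/6-311+G(d,p)//B3LYP-D3(BJ)/def2-SVP in the gas phase, in electronic energy, between the separate, relaxed molecules of the two sides.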